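Exam question: in the reaction `Br[C:1]#[N+:7][O-:2].O=C1CC[CH:3]=[C:4]1Br>>O=C1CC[C@H:3]2[O:2][N:7]=[C:1](Br)[C@@:4]12Br`, which bonds change, how far and which way is the barrier corrected, and what margin belongs to a further reaction of its class?

At the saddle point the reacting atoms C1, N7, O2, C3 and C4 form a ring of five atoms, and every bond that changes lies in that ring.

As drawn, from left to right, this step is a 1,3-dipolar cycloaddition of a nitrile oxide to an alkene.

The nitrile oxide `Br[C:1]#[N+:7][O-:2]` is a linear chain of three heavy atoms with a bromine at its carbon end. C1 bears that bromine and is drawn with a triple bond to N7; N7 carries the positive formal charge and O2, its only other neighbour, the negative one.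

The alkene `O=C1CC[CH:3]=[C:4]1Br` is a cyclic ketone, a five-membered carbon ring with one double bond. C4 lies at one end of this double bond, bears a bromine and is bonded to the carbonyl carbon. C3 lies at the other end, bears one hydrogen and is bonded to a ring methylene group.

Two bonds form in this step: C1-C4 joins the carbon end of the nitrile oxide to the brominated alkene carbon, and O2-C3 joins its oxygen end to the alkene carbon that bears hydrogen. C4-C3 drops to a single bond, and C1-N7 is drawn as a double bond in the product.

The product `O=C1CC[C@H:3]2[O:2][N:7]=[C:1](Br)[C@@:4]12Br` carries a new ring containing oxygen and nitrogen, and this ring shares C3 and C4 with the carbon ring. The formal charges are gone. C1 keeps its bromine, C4 now bears its bromine and three ring carbons, and C3 bears O2, one hydrogen and two ring carbons.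

B3LYP-D3(BJ)/def2-SVP, gas phase, for energies, geometries and harmonic frequencies alike; in this class two molecules meet at the saddle point, and both barriers count from the separated molecules.

Vibrations keep half a quantum each even at absolute zero: the zero-point energy; its change on the way to the saddle point goes into the barrier.

The barrier goes from 5.0 kcal/mol in electronic energy to 5.6 kcal/mol with zero-point energy: by +0.6 kcal/mol.

1,460 reactions counted for the class: a median correction of +0.8 kcal/mol, four in five between +0.2 kcal/mol and +1.2 kcal/mol.

For a further reaction of the class: its electronic barrier plus 0.8 kcal/mol, margin 0.6 kcal/mol: enough in at least four of five counted reactions.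

Here: 5.0 kcal/mol plus 0.8 kcal/mol makes 5.8 kcal/mol, against 5.6 kcal/mol computed: 0.2 kcal/mol apart, inside the margin.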